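`[CH:2]#[N+:4][CH2-:1].COC(=O)O[C:8]1=[CH:5]CCCC1>>COC(=O)O[C@@:8]12CCCC[C@@H:5]1[CH2:1][N:4]=[CH:2]2`

`[CH:2]#[N+:4][CH2-:1].FC(F)(F)[C:8]1=[CH:5]CCCC1>>FC(F)(F)[C@:8]12CCCC[C@H:5]1[CH2:1][N:4]=[CH:2]2`

The two reactions drawn here belong to one class: read from left to right, each is a 1,3-dipolar cycloaddition of a nitrile ylide to an alkene.

What stays the same in both reactions is the nitrile ylide `[CH:2]#[N+:4][CH2-:1]`, a chain of three atoms. C2 carries one hydrogen and a triple bond to N4, N4 bears the positive charge, and C1 is a methylene end with the negative charge. The partner in both reactions is a cyclohexene whose ring double bond joins C8 to C5, and C5 carries one hydrogen. In both, two bonds form, C2-C8 and C1-C5, and C8-C5 drops to a single bond. No bond breaks. The one change is the group on C8. In the methoxycarbonyloxy member, `COC(=O)O[C:8]1=[CH:5]CCCC1`, the group is joined to C8 through an oxygen; in the trifluoromethyl member, `FC(F)(F)[C:8]1=[CH:5]CCCC1`, it is joined through a carbon that carries three fluorines. In each member the group sits directly on an atom that gains a bond, and it stays there in the product. The products are `COC(=O)O[C@:8]12[CH:2]=[N:4][CH2:1][C@H:5]1CCCC2` for the methoxycarbonyloxy member and `FC(F)(F)[C@@:8]12[CH:2]=[N:4][CH2:1][C@@H:5]1CCCC2` for the trifluoromethyl member. Each is a fused bicycle: a new five-membered ring, holding one nitrogen and a carbon-nitrogen double bond, shares an edge with the six-membered ring. The shared edge is C8-C5.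

At 1.0 kcal/mol or less a gap counts as too close to call; both kinds of energy rest on the geometries computed at B3LYP-D3(BJ)/def2-SVP, and the harmonic frequencies are computed there too; all barriers here come from one level, B3LYP-D3(BJ)/def2-SVP, in the gas phase; for either member a barrier is the height above the separated molecules; a free energy here means 298.15 K and an ideal gas at 1 atm for every molecule; the free energy, unlike the electronic energy, counts that two separate molecules give up free motion to reach one saddle point.

In electronic energy the calculation gives 7.3 kcal/mol for the methoxycarbonyloxy member and 5.6 kcal/mol for the trifluoromethyl member; the gap is 1.7 kcal/mol, and the lower barrier is the trifluoromethyl member's.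

The methoxycarbonyloxy member's barrier stands at 21.1 kcal/mol and the trifluoromethyl member's at 19.2 kcal/mol in free energy; the gap is 1.9 kcal/mol, and the lower barrier is the trifluoromethyl member's.

The change from electronic energy to free energy moves the methoxycarbonyloxy member's barrier by +13.8 kcal/mol and the trifluoromethyl member's by +13.6 kcal/mol; the gap, the trifluoromethyl member's barrier less the methoxycarbonyloxy member's, goes from -1.7 kcal/mol to -1.9 kcal/mol: a move of 0.2 kcal/mol.

Taking the counted pairs of the class together, 128 pairs of 130 reactions, by size, the median move is 13.2 kcal/mol for a barrier and 0.3 kcal/mol for a gap, and eight gaps of ten move by 0.7 kcal/mol or less; where the gap is called in electronic energy, in 94 pairs, the order holds in free energy in 92, turns in none and is too close to call in 2; this pair is among those counted.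

When a further pair of the class is taken up, the gap in electronic energy stands for the gap in free energy, give or take 0.7 kcal/mol in eight cases of ten; a barrier by itself moves by 13.2 kcal/mol in the median, at least twice as far as a gap (0.3 kcal/mol); these numbers leave aside how near the harmonic treatment comes to the truth.

The gap of this pair moves by 0.2 kcal/mol, which lies within the 0.7 kcal/mol that covers eight cases of ten; the trifluoromethyl member has the lower barrier in electronic energy and in free energy alike: the order holds.

How often such an estimate holds was counted on some computed cases of the class; for further cases it may hold less often.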